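Start with the two partners still intact. One is `[H]/[N:7]=[NH+:3]\[C-:1](C)O`: C1 is drawn with a negative charge and carries a methyl group and a hydroxyl group, its neighbour N3 is drawn with a positive charge, and N3 is double-bonded to the terminal nitrogen N7. The other partner is propane, `C[CH2:2]C`, and the atoms that matter in it are the middle carbon C2 and one of its hydrogens, H2. The product is `C[C:1](O)([NH:3][NH2:7])[CH:2](C)C`. Reading one drawing against the other gives the list of changes. C1-C2 forms, which puts an isopropyl group on the carbon that already holds the hydroxyl group. N7-H2 forms, which turns the terminal nitrogen into an amino group. C2-H2 breaks. In plain words, an unactivated bond between carbon and hydrogen in an alkane is opened across the three-atom chain C1, N3, N7: the hydrogen goes to one end of the chain and the carbon to the other end.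

That leaves several questions for someone who wants to know what this step asks for. Where do the atoms stand at the start of the stretch in which the bonds change? Is the hydrogen handed over while its old bond gives way, or are these two separate events? Where along the path does the top of the hill lie, and how high is it?

Two conventions are needed along the way. For the bonds, by bond order is meant the Wiberg bond order in the IAO basis. For the energies, unless something else is named, an energy here is an electronic energy at B3LYP-D3(BJ)/def2-SVP in the gas phase, and a barrier is counted from the complex of the two partners.

The thing to look at near the reactant end is how close H2 has come to N7 and how close C2 has come to C1. In the computed path, 1% into the stretch of the path in which the bonds change, the electronic energy at B3LYP-D3(BJ)/def2-SVP in the gas phase stands at 15.1 kcal/mol above the complex of the two partners; C1-C2 is 2.77 Å long (bond order 0.02), N7-H2 is 1.83 Å long (0.08), C2-H2 is 1.08 Å long (0.87).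

Next comes the hydrogen itself, which sits between its old partner C2 and its new partner N7. On that question of handover the calculation finds that along the path N7-H2 and C2-H2 change together.

Now to the top of the hill. The items to read there are the two distances to H2, set against the gap that remains between the two carbons. As for its place, the transition state comes at 31% of the stretch of the path in which the bonds change. At that spot the optimised structure is caught in the middle of the transfer: 31% into the stretch of the path in which the bonds change, the electronic energy at B3LYP-D3(BJ)/def2-SVP in the gas phase stands at 36.5 kcal/mol above the complex of the two partners; C1-C2 is 2.55 Å long (bond order 0.28), N7-H2 is 1.25 Å long (0.53), C2-H2 is 1.48 Å long (0.40).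

What remains is the height of the hill as a single figure. The path's own level yields a barrier of 36.5 kcal/mol in electronic energy above the complex of the two partners at B3LYP-D3(BJ)/def2-SVP in the gas phase. A single-point energy on the same geometries comes out as a barrier of 37.9 kcal/mol in electronic energy above the complex of the two partners at ωB97M-V/def2-TZVP//B3LYP-D3(BJ)/def2-SVP in the gas phase.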